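Notes to self on the step `[O:1]=[CH2:8].[H]/N=C/[C:3](=[C:9]=[NH:5])[CH3:6]>>[H]/N=C/[C:3](/[C:9]([O:1][CH3:8])=[N:5]/[H])=[CH2:6]`. What the forecaster could see: the drawn structures, the list of bonds that change, the level and the medium. What it could not see: any energy, any length, any bond order from the calculation. For naming, partner A is `[H]/N=C/[C:3]([CH3:6])=[C:9]=[NH:5]`, which bears C3, N5, C6, C9 and H6, and partner B is `[CH2:8]=[O:1]`, which bears O1 and C8.

Reading the drawing: the methyl carbon C6 carries H6 and sits on C3. C3 is double-bonded to C9, and C9 is double-bonded to the nitrogen N5. In the product the former H6 stands on C8, and O1 links C8 to C9. C8-H6 forms, C9-O1 forms, C6-H6 breaks. C3-C6 rises to a double bond, C9-C3 drops to a single bond, C8-O1 drops to a single bond. Six of the named atoms (O1, C8, H6, C6, C3, C9) make the ring at the saddle point; N5 stays outside it.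

The forecast, in short. The forecaster pictured a cyclic hydrogen transfer with the oxygen going to carbon and the hydrogen going to the carbonyl carbon. It reasoned that moving a hydride-like hydrogen onto that carbon would be electronically demanding, and that the methyl hydrogen should be only weakly activated. The forecaster thought the attack of the oxygen on the central cumulated carbon should be easy. The forecaster also thought the imine group on C3 would help by keeping the new double bond conjugated. Weighing these against each other, the forecaster settled on its guess for the barrier. For the geometry, the forecaster argued that the two partial bonds to H6 should change roughly in step, and that the oxygen-carbon bond should be partly made as well. The forecaster concluded that the saddle point would lie in the middle of the path. It guessed a stretched bond from C6 to H6 and a bond from C8 to H6 still longer than its final value.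

Now the calculation, geometry to begin with. The hydrogen starts out with C6-H6 measuring 1.10 Å at the reactant end of the path, and the optimised saddle point has C6-H6 measuring 1.30 Å at the transition state. The forecast of 1.35 Å for C6-H6 was 0.05 Å too long, which counts as a hit. On the receiving side the same structure shows C8-H6 measuring 1.43 Å, on the way to C8-H6 measuring 1.10 Å at the product end of the path. For this bond, the blind forecast of 1.45 Å for C8-H6 at the transition state was 0.02 Å too long, which counts as a hit. The third contact comes out as C9-O1 measuring 1.77 Å. The saddle point carries a single imaginary frequency of 1045i cm-1; within that mode, C8-H6 makes up 56% of the stretching of the three forming and breaking bonds in the imaginary mode and C6-H6 makes up 40% of the stretching of the three forming and breaking bonds in the imaginary mode.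

How far have the bonds come? A convention to fix beforehand: charges are IAO charges and bond orders are Wiberg bond orders in the IAO basis, at B3LYP-D3(BJ)/def2-SVP. One by one: C8-H6 has made 42% of its change in bond order at the transition state, C9-O1 has made 49% of its change in bond order, and C6-H6 has made 44% of its change in bond order. Over all of them, the three forming and breaking bonds have made 45% of their change in bond order on average. As to where the saddle point lies, the blind forecast that the transition state would be central holds: this is a central transition state.

Energies to finish. Convention: barriers are counted from the separated molecules; unless something else is named they are given in electronic energy, in the gas phase, at ωB97M-V/def2-TZVP//B3LYP-D3(BJ)/def2-SVP. A split of the barrier into its parts is available at the geometry level: the 32.2 kcal/mol of electronic energy to distort partner A, the 13.4 kcal/mol of electronic energy to distort partner B and the electronic interaction energy of -18.8 kcal/mol between them add up to the barrier of 26.8 kcal/mol in electronic energy above the separated molecules at B3LYP-D3(BJ)/def2-SVP in the gas phase. With a different functional on the same structures the climb is a 34.3 kcal/mol barrier in electronic energy above the separated molecules at M06-2X/def2-TZVP//B3LYP-D3(BJ)/def2-SVP in the gas phase. The reference value is a 34.8 kcal/mol barrier in electronic energy above the separated molecules at ωB97M-V/def2-TZVP//B3LYP-D3(BJ)/def2-SVP in the gas phase. Set against that number, the blind forecast of 38.0 kcal/mol for the barrier in electronic energy above the separated molecules at ωB97M-V/def2-TZVP//B3LYP-D3(BJ)/def2-SVP in the gas phase was 3.2 kcal/mol too high.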